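The bonds that have to change are marked in the labelled reaction `CC[n:7]1[n:1][c:9](-c2ccc(Cl)cc2)[o:3][c:6]1=O>>CC[N-:7][N+:1]#[C:9]c1ccc(Cl)cc1.O=[C:6]=[O:3]`: C9-O3 and N7-C6 break. No two atoms that stand apart in the reactant become bonded. The reactant is a single neutral molecule, a five-membered ring that runs N7, N1, C9, O3, C6 and back to N7, with two adjacent nitrogens, one oxygen and two carbons as its ring atoms. C6 bears an exocyclic carbonyl oxygen, C9 a para-chlorophenyl group, N7 an ethyl group through its methylene carbon, and N1 no substituent. In a drawing with localised bonds, the ring has its one double bond between C9 and N1. The two breaking bonds cut the ring into two pieces, and one molecule gives two. O3 and C6 leave with the carbonyl oxygen as carbon dioxide: C6-O3 rises to a double bond, C6 now bears two doubly bound oxygens and nothing else, and O3 is a terminal atom. The other piece is an open chain of C9, N1 and N7. In it C9-N1 rises to a triple bond, N1 now bears a formal positive charge, and N7, with only two neighbours left, bears a formal negative charge.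

A card (a summary in numbers, counted over reactions of one class) of this reaction's class rests on 47 reactions that we have computed ourselves; each is, as drawn, a loss of carbon dioxide from a 1,3,4-oxadiazol-2(3H)-one to a nitrile imine; all of them start from a 3-methyl-1,3,4-oxadiazol-2-one with an aryl or hetaryl group at position 5, a 3-ethyl-1,3,4-oxadiazol-2-one with an aryl or hetaryl group at position 5, or a 5-methyl-1,3,4-oxadiazol-2-one with an aryl or hetaryl group on nitrogen 3. Measured from the minimum at the reactant end of the path, every barrier here is an electronic energy at ωB97M-V/def2-TZVP//B3LYP-D3(BJ)/def2-SVP in the gas phase. With 60.2 kcal/mol as their median, eight of ten of the card's barriers fall between 58.5 kcal/mol and 62.3 kcal/mol. For a member left out, the estimate by the others' median lies 1.3 kcal/mol from its calculated barrier on the mean; it comes within two kcal/mol for 79% of the members. The card's estimate for this reaction, made without it, comes to 60.1 kcal/mol. The barrier that the calculation finds for this reaction is 60.7 kcal/mol. Against the card's middle eight tenths this barrier lies inside the span. At 0.6 kcal/mol too low, the estimate's miss is smaller than the card's mean error of 1.3 kcal/mol. At the saddle point, C9-O3 spans 2.28 Å to 2.48 Å over the card's middle eight tenths, is estimated at 2.46 Å and calculated at 2.48 Å; N7-C6 spans 1.66 Å to 1.77 Å over the card's middle eight tenths, is estimated at 1.68 Å and calculated at 1.66 Å.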